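The forecaster could see the structures and the bonds that change. It could see no number of the calculation. The step is drawn thus: `CC(C)(C)[CH:1]=[N+:7]=[N-:4].C[C:8]#[CH:6]>>CC(C)(C)[C@H:1]1[N:7]=[N:4][CH:6]=[C:8]1C`. The step drawn here, read from left to right, is a 1,3-dipolar cycloaddition of a diazo compound to an alkyne. Partner A is `CC(C)(C)[CH:1]=[N+:7]=[N-:4]`, which bears C1, N4 and N7, and partner B is `[CH:6]#[C:8]C`, which bears C6 and C8. The drawing puts the tert-butyl group on C1 and the methyl group on C8, while C6 is the terminal carbon of the alkyne. C1-C8 forms and N4-C6 forms, so a ring of five atoms closes.

How high should the barrier be? The forecaster reasoned that the tert-butyl group and the methyl group would approach one another directly as C1-C8 forms. It argued that this contact should raise the barrier. It reasoned that alkynes should react less readily than alkenes, and it assumed that partner B would get no help from an activating group. The forecaster inferred a figure for the barrier from these points.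

How long should the forming bonds be at the transition state? The forecaster assumed that a diazo compound should tend to run its carbon-carbon bond a little ahead. It reasoned that the contact between the two groups should roughly balance this tendency. Two forming bonds of similar length would then be expected, and the forecaster expected C1-C8 to be slightly shorter because of a stronger interaction at the carbon terminus.

Where should the transition state lie on the path? The forecaster concluded that it would be early, since both forming bonds should still be long against their final values. The triple bond and the diazo unit should also be largely intact at that point, in the forecaster's view.

Now to the calculation, and to the shape of the path between the two sides. The path has a single stage, and the saddle point on it has a single imaginary frequency of 452i cm-1. Of the stretching of the two forming bonds in the imaginary mode, C1-C8 makes up 54%.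

What are the distances at that saddle point? The optimised structure has a C1-C8 distance of 2.32 Å at the transition state, and the forecast of 2.28 Å for C1-C8 is 0.04 Å shorter than the calculated value and counts as a hit. On the other side of the ring stands an N4-C6 distance of 2.25 Å. The forecast of 2.32 Å for N4-C6 is 0.07 Å longer than the calculated value and counts as a hit. The guess that C1-C8 would be slightly shorter than N4-C6 does not hold, however, since it is the longer of the two. For comparison, the finished ring has a C1-C8 distance of 1.51 Å at the product end of the path and an N4-C6 distance of 1.42 Å.

The next question concerns the bonding itself, and here by bond order is meant the Wiberg bond order in the IAO basis, by charge the IAO charge, at B3LYP-D3(BJ)/def2-SVP. The saddle point has a C1-C8 bond order of 0.30 at the transition state and an N4-C6 bond order of 0.28. Among the bonds already present in the partners, the computed structure has a C1-N7 bond order of 1.31, a C8-C6 bond order of 2.56 and an N7-N4 bond order of 2.27. C1-C8 has covered 29% of the way to its product bond order, and N4-C6 has covered 25% of the way to its product bond order. On average the two forming bonds stand at 27% of their change in bond order. As for the place of the transition state on the path, the blind forecast that the transition state would be early holds: the transition state is early.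

Which of the two frontier gaps is the narrower? The gap from the HOMO of partner A to the LUMO of partner B at B3LYP-D3(BJ)/def2-SVP, 7.0 eV, is larger than the gap from the HOMO of partner B to the LUMO of partner A at B3LYP-D3(BJ)/def2-SVP, 6.1 eV. Partner A contributes the HOMO of partner A at -5.7 eV at B3LYP-D3(BJ)/def2-SVP and the LUMO of partner A at -1.2 eV at B3LYP-D3(BJ)/def2-SVP. Partner B contributes the HOMO of partner B at -7.3 eV at B3LYP-D3(BJ)/def2-SVP and the LUMO of partner B at 1.3 eV at B3LYP-D3(BJ)/def2-SVP.

Does charge pass between the partners? In the calculation, partner A has given up 0.10 e of charge at the transition state, and partner B has taken up 0.10 e of charge at the transition state. On the carbon terminus of the diazo unit the path shows C1 with a charge of -0.24 e at the reactant end of the path and then C1 with a charge of -0.15 e at the transition state. On its nitrogen terminus the path shows N4 with a charge of -0.19 e at the reactant end of the path and then N4 with a charge of -0.10 e at the transition state.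

What remains is the energy, and unless the sentence names something else, read every energy as electronic energy at ωB97M-V/def2-TZVP on geometries from B3LYP-D3(BJ)/def2-SVP in the gas phase and every barrier as measured from the separated molecules. Bending the two molecules has its price: the electronic distortion energy of partner B at B3LYP-D3(BJ)/def2-SVP in the gas phase, 11.6 kcal/mol, is smaller than that of partner A, 17.0 kcal/mol. Set against this price stands an electronic interaction energy of -14.3 kcal/mol between the two distorted partners at the transition state at B3LYP-D3(BJ)/def2-SVP in the gas phase. The step as a whole comes to a -56.9 kcal/mol reaction energy at ωB97M-V/def2-TZVP//B3LYP-D3(BJ)/def2-SVP in the gas phase, in electronic energy, between the separate, relaxed molecules of the two sides.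

How high, then, is the barrier? An initial figure is a 14.2 kcal/mol barrier at B3LYP-D3(BJ)/def2-SVP in the gas phase, in electronic energy, above the separated molecules. The final figure is a 17.7 kcal/mol barrier at ωB97M-V/def2-TZVP//B3LYP-D3(BJ)/def2-SVP in the gas phase, in electronic energy, above the separated molecules. The blind forecast of 19.0 kcal/mol for the barrier in electronic energy above the separated molecules at ωB97M-V/def2-TZVP//B3LYP-D3(BJ)/def2-SVP in the gas phase lies 1.3 kcal/mol over the calculated value and counts as a hit.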